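What do the drawn structures say before any energy is asked for? In `C[CH:5]([OH:3])[O:9][C:7](=O)O` the carbon C5 carries a methyl group, a hydrogen, the hydroxyl oxygen O3 and the bridging oxygen O9. O9 is joined on its other side to C7, the carbon of a carbonic acid unit that also bears a doubly bonded oxygen and a hydroxyl group. The products are `C[CH:5]=[O:9]` and `O=[C:7](O)[OH:3]`.

Which bonds have to change to get from one to the other? The hydroxyl group leaves C5 as a whole and ends up on C7. C5-O3 breaks, and C7-O3 forms. C7-O9 breaks, and C5-O9 rises to a double bond, giving the aldehyde. The four reacting atoms C5, O3, C7 and O9 form a ring of four atoms at the saddle point.

How high is such a saddle point, and from where is the height counted? That has to be fixed before any number is named: the level is B3LYP-D3(BJ)/def2-SVP in the gas phase and the energies are given in electronic energy, unless something else is named; a barrier is counted from the minimum at the reactant end of the path. On its own geometries the calculation gives a 53.8 kcal/mol barrier in electronic energy above the minimum at the reactant end of the path at B3LYP-D3(BJ)/def2-SVP in the gas phase. And what lies at the far end of the path? There the calculation gives a reaction energy in electronic energy between the minima at the two ends of the path at B3LYP-D3(BJ)/def2-SVP in the gas phase that comes to 2.2 kcal/mol.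

A sceptic now asks how firmly that barrier is tied to the level that produced it. All structures are kept as they were optimised, and each further level only evaluates the energy anew on them.

What happens if only the dispersion term is taken away? The calculation then gives a 53.9 kcal/mol barrier in electronic energy above the minimum at the reactant end of the path at B3LYP/def2-SVP//B3LYP-D3(BJ)/def2-SVP in the gas phase. As for the difference, at B3LYP-D3(BJ)/def2-SVP, in electronic energy, the D3(BJ) dispersion term moves the barrier, counted from the minimum at the reactant end of the path, by 0.1 kcal/mol, which counts as about the same. Between the ends of the path this level gives a reaction energy in electronic energy between the minima at the two ends of the path at B3LYP/def2-SVP//B3LYP-D3(BJ)/def2-SVP in the gas phase that comes to 1.5 kcal/mol.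

What does the next level in the series say? The calculation gives a 57.0 kcal/mol barrier in electronic energy above the minimum at the reactant end of the path at M06-2X/def2-TZVP//B3LYP-D3(BJ)/def2-SVP in the gas phase. Set against the starting value, going from B3LYP-D3(BJ)/def2-SVP to M06-2X/def2-TZVP//B3LYP-D3(BJ)/def2-SVP, in electronic energy in the gas phase, raises the barrier, counted from the minimum at the reactant end of the path, by 3.2 kcal/mol. For the two ends it gives a reaction energy in electronic energy between the minima at the two ends of the path at M06-2X/def2-TZVP//B3LYP-D3(BJ)/def2-SVP in the gas phase that comes to 4.8 kcal/mol.

One level remains to be asked. Here the calculation gives a 53.8 kcal/mol barrier in electronic energy above the minimum at the reactant end of the path at ωB97M-V/def2-TZVP//B3LYP-D3(BJ)/def2-SVP in the gas phase, and for the two ends a reaction energy in electronic energy between the minima at the two ends of the path at ωB97M-V/def2-TZVP//B3LYP-D3(BJ)/def2-SVP in the gas phase that comes to 2.8 kcal/mol. As for the shift, going from B3LYP-D3(BJ)/def2-SVP to ωB97M-V/def2-TZVP//B3LYP-D3(BJ)/def2-SVP, in electronic energy in the gas phase, moves the barrier, counted from the minimum at the reactant end of the path, by 0.0 kcal/mol, which counts as about the same.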